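`Oc1ccc([C@@H:6]([C:8]#[CH:4])[O:2][CH:9]=[CH2:7])cc1`

On C6 of the reactant `[CH:4]#[C:8][C@@H:6]([O:2][CH:9]=[CH2:7])c1ccc(O)cc1` stand one hydrogen, a para-hydroxyphenyl group, the ethynyl unit C8-C4 and the oxygen O2. C6 is the one stereocentre drawn. O2 also carries the vinyl unit C9-C7, so it is an ether oxygen between C6 and C9. C4 is the terminal alkyne carbon and bears one hydrogen. C7 is the methylene end of the vinyl group and bears two. The reaction as drawn is `Oc1ccc([C@@H:6]([C:8]#[CH:4])[O:2][CH:9]=[CH2:7])cc1>>Oc1ccc([CH:6]=[C:8]=[CH:4][CH2:7][CH:9]=[O:2])cc1`.

The step drawn here, read from left to right, is a propargyl Claisen-type [3,3]-sigmatropic rearrangement to an allene.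

Where are the ends of the reacting chain? Read along the connected atoms, it runs C4, C8, C6, O2, C9, C7. Its two ends are C4 and C7, and its middle bond is O2-C6.

Which bonds are made and lost? One carbon-carbon bond forms, C7-C4, between the two ends of the chain. One carbon-oxygen bond breaks, O2-C6, at its middle. At the saddle point the reacting atoms form a ring of six atoms.

What becomes of the bonds between them? C9-O2 rises to a double bond, and C6-C8 rises to a double bond. C7-C9 drops to a single bond. C8-C4, a triple bond in the reactant, is a double bond in the product.

What is new in the product `[O:2]=[CH:9][CH2:7][CH:4]=[C:8]=[CH:6]c1ccc(O)cc1`? C9 bears an aldehyde oxygen and one hydrogen, C7 is a methylene link between C9 and C4, and C6, C8 and C4 make up the allene, with the para-hydroxyphenyl group and one hydrogen on C6.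

Electronic energies in the gas phase, barriers from the reactant at its lowest located minimum; both levels on geometries from B3LYP-D3(BJ)/def2-SVP.

This step's barrier is 23.2 kcal/mol at B3LYP-D3(BJ)/def2-SVP and 21.3 kcal/mol at B3LYP-D3(BJ)/def2-TZVP: it moves by -1.9 kcal/mol.

The 112 steps of its class computed alike show -1.1 kcal/mol in the median for that change, eight of ten between -1.8 kcal/mol and +0.3 kcal/mol: this step lies under the lower end of that span.

Add the class's median to a barrier at B3LYP-D3(BJ)/def2-SVP: in eight of ten or more of these steps the sum lay within 1.4 kcal/mol of the barrier at B3LYP-D3(BJ)/def2-TZVP; on a next step of the class allow for as much.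

For this step too the sum came within the allowance: 22.1 kcal/mol, 0.8 kcal/mol from its barrier at B3LYP-D3(BJ)/def2-TZVP; the allowance is the longer of the span's two sides, so a step beyond the span's nearer end can still lie within the allowance; taken as it is, the barrier at B3LYP-D3(BJ)/def2-SVP misses that at B3LYP-D3(BJ)/def2-TZVP by 1.9 kcal/mol; this step is one of the 112 steps counted.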